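`C[C:7]#[C:1][CH2:4][O:5][S@@:2](=O)c1ccc(Cl)cc1`

Let us begin with the groups. A methyl group sits on C7, at one end of the triple bond, and C1 at the other end of that triple bond is joined to the methylene carbon C4. C4 carries O5, and O5 leads to S2, which also bears a doubly bonded oxygen and a chlorophenyl ring. Here is the step on the board: `C[C:7]#[C:1][CH2:4][O:5][S@@:2](=O)c1ccc(Cl)cc1>>C[C:7](=[C:1]=[CH2:4])[S:2](=O)(c1ccc(Cl)cc1)=[O:5]`.

The step drawn here, read from left to right, is a [2,3] rearrangement of a propargyl sulfinate to an allenyl sulfone.

We mark the changes on the drawing. C7-S2 forms and C4-O5 breaks. C7-C1 drops to a double bond, C1-C4 rises to a double bond, and O5-S2 rises to a double bond. We trace the ring that these reacting atoms make at the transition state, and it has five atoms. For the numbers that come next, the bond orders are of Wiberg's kind, in the IAO basis and the charges are IAO charges, at B3LYP-D3(BJ)/def2-SVP.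

Now the questions. How long are the new and the old bond at the saddle point, and how far has each come? Which of them moves first? What happens to the charge on sulfur?

The optimised saddle point, with a single imaginary frequency of 295i cm-1, has 1.99 Å for C7-S2 and 1.66 Å for C4-O5 at the transition state. For comparison we write beside these C4-O5 measuring 1.43 Å at the reactant end of the path and C7-S2 measuring 1.82 Å at the product end of the path. On the progress of the bonds, C7-S2 has covered 76% of the way to its product bond order at the transition state, and C4-O5 has covered 32% of the way to its product bond order. As for the sequence, along the path C7-S2 changes before C4-O5.

Where on the path are we, and how many stages do we draw? The path has a single stage, and the saddle point is central.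

Next we look at sulfur, the atom that takes on the new carbon. We write down a charge of 1.24 e on S2 at the reactant end of the path and then a charge of 1.64 e on S2 at the transition state. Its new partner C7 shows a charge of -0.03 e on C7 at the reactant end of the path and then a charge of -0.16 e on C7 at the transition state.

How high is the pass, then? For what comes now, energies are given in free energy (low modes after Grimme, 1 M) at ωB97M-V/def2-TZVP//B3LYP-D3(BJ)/def2-SVP in the gas phase and a barrier is counted from the minimum at the reactant end of the path, unless something else is named. The calculation gives a barrier of 29.8 kcal/mol at ωB97M-V/def2-TZVP//B3LYP-D3(BJ)/def2-SVP in the gas phase, in free energy (low modes after Grimme, 1 M), above the minimum at the reactant end of the path. And where does the step end? We close the profile with a -10.9 kcal/mol reaction energy at ωB97M-V/def2-TZVP//B3LYP-D3(BJ)/def2-SVP in the gas phase, in free energy (low modes after Grimme, 1 M), between the minima at the two ends of the path.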